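What sits on the reacting atoms? The drawing answers that: `COC(=O)[N-:2]/[N+:6](C)=[N:1]/C.C[C:9]#[C:3]CC#N>>COC(=O)[N:2]1[N:6](C)[N:1](C)[C:9](C)=[C:3]1CC#N`. N2 carries a methoxycarbonyl group and a formal negative charge. N6, the central nitrogen, carries a methyl group and a formal positive charge, and N1 carries a methyl group. Across from them, C9 and C3 are joined by a triple bond, with a methyl group on C9 and a cyanomethyl group on C3.

As drawn, from left to right, this step is a 1,3-dipolar cycloaddition of an azimine to an alkyne. Partner A is `C/[N:1]=[N+:6](\C)[N-:2]C(=O)OC`, which bears N1, N2 and N6, and partner B is `C[C:9]#[C:3]CC#N`, which bears C3 and C9.

Two bonds form, N1-C9 and N2-C3. A five-membered ring closes. N1-N6 drops to a single bond, and C9-C3 is drawn triple on the left and double on the right.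

Before any number, what would a forecaster working from the structures alone expect? The forecaster reasoned that partner B carries no conjugating group and that its barrier should be typical of a plain internal alkyne. It reasoned that the methoxycarbonyl group drains the lone pair of N2 and that N2-C3 should lag. The forecaster judged that N1 is the better-exposed terminus and that C9 bears only a small methyl group. It concluded that N1-C9 should be the shorter contact and the further developed of the two.

So what has to be known first? How long are the two contacts at the saddle point? The optimised structure has N1-C9 at 2.19 Å and N2-C3 at 2.11 Å at the transition state. The forecast of 2.15 Å for N1-C9 is 0.04 Å shorter than the calculated value and counts as a hit. The forecast of 2.35 Å for N2-C3 is 0.24 Å longer than the calculated value. For scale, the ring in the product has N1-C9 measuring 1.40 Å at the product end of the path and N2-C3 measuring 1.44 Å.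

A sceptic wants a second measure beside length. The charges are IAO charges and the bond orders are of Wiberg's kind, in the IAO basis, at B3LYP-D3(BJ)/def2-SVP. How far has each forming bond come? N1-C9 has made 29% of its change in bond order at the transition state, and N2-C3 has made 33% of its change in bond order. The bond order of N1-C9 at the transition state, 0.33, and that of N2-C3, 0.32, are about the same. The blind forecast that N1-C9 would be further along than N2-C3 at the transition state does not hold: N2-C3 and N1-C9 are about equally far along at the transition state. The calculation adds a synchronicity of 0.95 at the transition state.

What of the bonds already present in the drawing? The saddle point has a bond order of 1.36 for N1-N6 at the transition state, a bond order of 2.39 for C9-C3 and a bond order of 1.21 for N6-N2.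

Where on the path does all this lie, and is an intermediate needed? The saddle point is early, and the path runs in one stage.

Which partner gives electrons? The gap from the HOMO of partner A to the LUMO of partner B at B3LYP-D3(BJ)/def2-SVP, 6.8 eV, is larger than the gap from the HOMO of partner B to the LUMO of partner A at B3LYP-D3(BJ)/def2-SVP, 5.5 eV. The calculation places a net charge of 0.00 e on partner A at the transition state and a net charge of 0.00 e on partner B at the transition state.

Now the height of the climb, and how far it can be trusted across methods. The level is ωB97M-V/def2-TZVP//B3LYP-D3(BJ)/def2-SVP in the gas phase and the energies are given in enthalpy, unless something else is named; a barrier is counted from the complex of the two partners. Keeping the structures of the saddle point and of the minima on both sides as B3LYP-D3(BJ)/def2-SVP gave them, the barrier in enthalpy above the complex of the two partners in the gas phase is 16.7 kcal/mol at B3LYP-D3(BJ)/def2-SVP, 18.1 kcal/mol at B3LYP/6-31G(d), 15.0 kcal/mol at PBE0-D3(BJ)/def2-SVP, 17.5 kcal/mol at PBE0-D3(BJ)/def2-TZVP and 20.6 kcal/mol at ωB97M-V/def2-TZVP. The blind forecast of 21.0 kcal/mol for the barrier in enthalpy above the complex of the two partners at ωB97M-V/def2-TZVP//B3LYP-D3(BJ)/def2-SVP in the gas phase lies 0.4 kcal/mol over the calculated value and counts as a hit.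

Does a continuum medium disturb that figure? Going from the gas phase to the SMD (solvation model based on density) continuum model of toluene at B3LYP-D3(BJ)/def2-SVP, in electronic energy, raises the barrier, counted from the separated molecules, by 2.9 kcal/mol. Going from the gas phase to the SMD (solvation model based on density) continuum model of acetonitrile at B3LYP-D3(BJ)/def2-SVP, in electronic energy, raises the barrier, counted from the separated molecules, by 5.7 kcal/mol.

Where does the step end? It ends with a reaction energy of -51.6 kcal/mol in enthalpy between the minima at the two ends of the path at ωB97M-V/def2-TZVP//B3LYP-D3(BJ)/def2-SVP in the gas phase.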